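The difluoromethyl member: `FC(F)[C:2]#[N+:7][S-:6].C1CC[C:9](=[O:1])C1>>FC(F)[C:2]1=[N:7][S:6][C:9]2(CCCC2)[O:1]1`

The cyanomethyl member: `N#CC[C:2]#[N+:7][S-:6].C1CC[C:9](=[O:1])C1>>N#CC[C:2]1=[N:7][S:6][C:9]2(CCCC2)[O:1]1`

The pair shown is made of two reactions of a single class: each time, from left to right as drawn, a 1,3-dipolar cycloaddition of a nitrile sulfide to a carbonyl group.

One swap separates the two drawings: the group on C2 is difluoromethyl in the difluoromethyl member and cyanomethyl in the cyanomethyl member. Left-hand side, both members: two separate molecules, a nitrile sulfide and cyclopentanone. The nitrile sulfide has the chain C2, N7, S6, with a triple bond C2-N7, a formal positive charge on N7 and a formal negative charge on S6. Cyclopentanone brings the carbonyl carbon C9 and its oxygen O1. Right-hand side, both members: one molecule, with no formal charges. C2-O1 forms and S6-C9 forms. C2-N7 is a double bond on this side, and O1-C9 drops to a single bond. Each product holds a new five-membered ring. Its atoms, in order, are C2, N7, S6, C9 and O1, and C9 is also a member of the carbocycle. Now the swapped group: on both sides it stands directly on C2, an atom whose bonds change. In the difluoromethyl member, the carbon bonded to C2 carries both fluorines. In the cyanomethyl member, a methylene carbon is bonded to C2, and the cyano group stands on that methylene carbon.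

Only the medium changes; the reaction energies stay electronic and at B3LYP-D3(BJ)/def2-SVP; two reaction energies within 1.0 kcal/mol of each other are too close to call; otherwise the more negative one is named as the lower; right-hand side less left-hand side, taken between the separate, relaxed molecules of the two sides: that is either member's reaction energy; in the solvent model no structure is relaxed again: reactants and products stand as optimised in the gas phase.

For the reaction energy in the gas phase the calculation returns -35.1 kcal/mol for the difluoromethyl member and -36.1 kcal/mol for the cyanomethyl member: too close to call, the difference being 1.0 kcal/mol.

The difluoromethyl member has a reaction energy of -31.3 kcal/mol in a conductor-like polarizable continuum model of acetonitrile, the cyanomethyl member one of -30.2 kcal/mol; the difluoromethyl member's reaction energy is the lower of the two, by 1.1 kcal/mol.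

The difference, the cyanomethyl member's reaction energy less the difluoromethyl member's, is what a formal exchange would cost or give: the cyanomethyl member's reaction forwards together with the difluoromethyl member's backwards.

The step from the gas phase to the conductor-like model of acetonitrile changes the reaction energy of the difluoromethyl member by +3.8 kcal/mol and that of the cyanomethyl member by +5.9 kcal/mol; the difference reads -1.0 kcal/mol in the gas phase and +1.1 kcal/mol in the conductor-like model of acetonitrile and so changes by 2.1 kcal/mol.

Within the class (38 counted pairs from 36 reactions), a pair's difference changes by a median of 1.6 kcal/mol, against 4.8 kcal/mol for a reaction energy alone, both as sizes; in eight pairs out of ten the change is 2.8 kcal/mol or less; a lower member is named in the gas phase in 31 pairs; in the conductor-like model of acetonitrile that member stays lower in 29, gives way in 1, and the call is too close in 1; the pairs counted for the class include this pair.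

In the case of one more pair from this class, the difference in the gas phase is kept as the estimate in the conductor-like model of acetonitrile, with 2.8 kcal/mol either way covering eight cases out of ten; the ranking is kept in 29 of 31 ranked pairs; one reaction energy alone shifts by 4.8 kcal/mol in the median, at least double the 1.6 kcal/mol of a difference; what is measured is the change of medium, not the error of the continuum model.

In this pair the difference changes by 2.1 kcal/mol, within the rule's 2.8 kcal/mol; in the gas phase no lower member can be named, while in the conductor-like model of acetonitrile the difluoromethyl member lies lower.

How often such an estimate holds was counted on some computed cases of the class; for further cases it may hold less often.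

The gas-phase reaction energies are better taken from ωB97M-V/def2-TZVP, which on the same geometries gives -43.7 kcal/mol for the difluoromethyl member and -43.9 kcal/mol for the cyanomethyl member.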